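`N/[CH:1]=[N:2]\[CH:4](O)[OH:8]`

The ring to look at is the one the reacting atoms form at the saddle point, four atoms in all, C1, N2, C4 and O8, in the step `N/[CH:1]=[N:2]\[CH:4](O)[OH:8]>>N[CH:1](/[N:2]=[CH:4]/O)[OH:8]`. Reading the two sides: on the left, C4 carries two hydroxyl groups and a single bond to N2, while C1 carries the amino group and a double bond to N2. On the right, C1 carries the amino group and the hydroxyl group with O8, and C4 keeps its other hydroxyl group and has a double bond to N2. So O8 has changed carbons, from C4 to C1, across the nitrogen. C1-O8 forms and C4-O8 breaks. C1-N2 drops to a single bond, and C4-N2 rises to a double bond. The amino group and the other hydroxyl group stay on their carbons, and no hydrogen changes its atom.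

The saddle point and the minima on both sides were optimised at B3LYP-D3(BJ)/def2-SVP. Every other level in these notes is a single point on those geometries. Open questions: how high is the saddle point over the reactant minimum, what reaction energy goes with it, and how far do these numbers differ from one level to the next?

The level is B3LYP-D3(BJ)/def2-SVP in the gas phase and the energies are given in electronic energy, unless something else is named; a barrier is counted from the minimum at the reactant end of the path. For the step from `N/C=N\C(O)O` to `NC(O)/N=C/O`, the calculation has a barrier in electronic energy above the minimum at the reactant end of the path at B3LYP-D3(BJ)/def2-SVP in the gas phase that comes to 59.1 kcal/mol. Between the same two structures stands a reaction energy of 8.8 kcal/mol in electronic energy between the minima at the two ends of the path at B3LYP-D3(BJ)/def2-SVP in the gas phase. Those two numbers are my reference for the shifts below.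

Two single-point levels remain.

The first single point returns a barrier in electronic energy above the minimum at the reactant end of the path at B3LYP/def2-SVP//B3LYP-D3(BJ)/def2-SVP in the gas phase that comes to 59.3 kcal/mol. Alongside it stands a reaction energy of 8.4 kcal/mol in electronic energy between the minima at the two ends of the path at B3LYP/def2-SVP//B3LYP-D3(BJ)/def2-SVP in the gas phase. Going from B3LYP-D3(BJ)/def2-SVP to B3LYP/def2-SVP//B3LYP-D3(BJ)/def2-SVP, in electronic energy in the gas phase, moves the barrier, counted from the minimum at the reactant end of the path, by 0.2 kcal/mol, which counts as about the same.

Now the second one, on the same stored geometries. This single point returns a barrier in electronic energy above the minimum at the reactant end of the path at M06-2X/def2-TZVP//B3LYP-D3(BJ)/def2-SVP in the gas phase that comes to 64.4 kcal/mol. For the two ends of the path it has a reaction energy of 8.8 kcal/mol in electronic energy between the minima at the two ends of the path at M06-2X/def2-TZVP//B3LYP-D3(BJ)/def2-SVP in the gas phase. Going from B3LYP-D3(BJ)/def2-SVP to M06-2X/def2-TZVP//B3LYP-D3(BJ)/def2-SVP, in electronic energy in the gas phase, raises the barrier, counted from the minimum at the reactant end of the path, by 5.3 kcal/mol.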